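`C/[N:8]=[N+:5](\C)[N-:9]c1ccccc1.CS[C:3]#[CH:2]`

Methyl groups sit on N8 and N5 and a phenyl group on N9 of the azimine `C/[N:8]=[N+:5](\C)[N-:9]c1ccccc1`, and a methylthio group sits on C3 of the alkyne `CS[C:3]#[CH:2]`, whose other carbon, C2, carries hydrogen; the two combine to give `CS[C:3]1=[CH:2][N:9](c2ccccc2)[N:5](C)[N:8]1C`. As drawn, from left to right, this step is a 1,3-dipolar cycloaddition of an azimine to an alkyne. The three nitrogen atoms of the azimine stand in an open chain with N5 in the middle. N5 carries the formal positive charge and N9 the formal negative charge, while N8 is formally neutral and is joined to N5 by the drawn double bond; N5 and N9 are joined by a single bond as drawn. The sulfur atom links C3 to a methyl group. The alkyne is terminal, with the triple bond between C3 and C2. The two reacting ends of the azimine are thus N8 and N9, and those of the alkyne are C3 and C2. The pairing as drawn joins the methyl-bearing N8 to the sulfur-bearing C3 and the phenyl-bearing N9 to the hydrogen-bearing C2. Two bonds form, N8-C3 and N9-C2. N8-N5 drops to a single bond, and C3-C2, triple in the alkyne, is a double bond in the product. No atom is lost from either molecule. What is new in the product is a neutral five-membered ring of three nitrogen atoms and two carbon atoms, with no formal charge left on N5 or N9, and with every substituent still on the atom that bore it. On geometries from B3LYP-D3(BJ)/def2-SVP throughout: electronic energies in the gas phase, with barriers from the separated molecules. -1.3 kcal/mol: by so much this step's barrier moves from M06-2X/def2-TZVP, 17.5 kcal/mol, to ωB97M-V/def2-TZVP, 16.2 kcal/mol. Over 255 steps of the class, computed alike, that change has a median of -0.9 kcal/mol; its middle eight tenths run from -1.7 kcal/mol to -0.2 kcal/mol: this step lies inside that span. What to allow for on a next step of this class computed alike: 0.8 kcal/mol around the barrier at M06-2X/def2-TZVP with the class's median added, as in eight of ten or more of these steps. On this step itself 17.5 kcal/mol with the median added gives 16.6 kcal/mol, 0.4 kcal/mol from the 16.2 kcal/mol at ωB97M-V/def2-TZVP: within that allowance.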